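The bonds to break in `C[C@H:2]1[CH2:9][N:3](C)[C:7]1=O>>C[CH:2]=[CH2:9].C[N:3]=[C:7]=O` are C2-C7 and C9-N3. As drawn, from left to right, this step is a [2+2] cycloreversion of a beta-lactam to an alkene and an isocyanate. The reactant is a four-membered lactam whose ring consists of C2, C9, N3 and C7, in that order. C7 is the carbonyl carbon, bonded to the ring nitrogen N3 and double-bonded to the oxygen. N3 bears a methyl group. C9 is a methylene carbon with two hydrogens. C2 bears a methyl group and one hydrogen and is the stereocentre of the ring. The product side holds two molecules, propene and methyl isocyanate. C2-C9 rises to a double bond in propene, with C9 as its terminal methylene end. N3-C7 rises to a double bond in methyl isocyanate, where C7 has double bonds to both N3 and the oxygen. As an alkene carbon, C2 is no stereocentre in propene. All energies are electronic energies in the gas phase; the geometries come from B3LYP-D3(BJ)/def2-SVP and stay the same at both levels; a reaction energy is the difference between the separate, relaxed molecules of the two sides. This step's reaction energy reads 13.5 kcal/mol at B3LYP/def2-SVP and 18.3 kcal/mol at B3LYP-D3(BJ)/def2-SVP: a shift of +4.8 kcal/mol. Within the class, over 46 counted steps, the shift has a median of +5.2 kcal/mol, eight of ten from +4.4 kcal/mol to +6.2 kcal/mol; among those counted, this step lies inside that span. On a further step of the class, add 5.2 kcal/mol to its reaction energy at B3LYP/def2-SVP to estimate the one at B3LYP-D3(BJ)/def2-SVP; the margin is 1.0 kcal/mol, that span's farthest reach from its median; the margin tells how well the one level can stand in for the other in this class, not how accurate either is. On this step: 13.5 kcal/mol plus 5.2 kcal/mol gives 18.7 kcal/mol; at B3LYP-D3(BJ)/def2-SVP the calculation gives 18.3 kcal/mol, a gap of 0.4 kcal/mol, inside the margin.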